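`CC(C)(C)[N+:4](=[CH2:5])[O-:6].C[C:1]#[CH:3]`

Look at the ring of five reacting atoms at the saddle point of this step: C5, N4 and O6 come from one partner, C1 and C3 from the other. Here is the reaction as drawn: `CC(C)(C)[N+:4](=[CH2:5])[O-:6].C[C:1]#[CH:3]>>CC(C)(C)[N:4]1[CH2:5][CH:3]=[C:1](C)[O:6]1`.

What does each partner bring? The first, `[CH2:5]=[N+:4]([O-:6])C(C)(C)C`, has a chain of three atoms: C5 is doubly bonded to N4, and N4 is singly bonded to O6. N4 bears a formal plus charge and a tert-butyl group, O6 bears a formal minus charge, and C5 is a methylene end. The second, `[CH:3]#[C:1]C`, offers a triple bond between C3 and C1. C3 carries one hydrogen, and C1 carries a methyl group.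

The chain has two ends, C5 and O6, and the triple bond has two ends, C3 and C1. Which end meets which? Read it off the product, `C[C:1]1=[CH:3][CH2:5][N:4](C(C)(C)C)[O:6]1`: C5 is bonded to C3, and O6 is bonded to C1, the carbon with the methyl group. So C5-C3 forms and O6-C1 forms, both in the same step.

What becomes of the bonds already there? C5-N4 drops to a single bond, and the drawn product has no formal charge on N4 or O6. C3-C1 drops to a double bond, the one double bond in the product. N4-O6 is drawn single on both sides.

Now walk around the product: from N4 to C5, on to C3 and C1, then O6 and back to N4. That is a five-membered ring as drawn, with the nitrogen and the oxygen as neighbours. Does any hydrogen move? No: C5 keeps both of its hydrogens and C3 keeps its one. The tert-butyl group and the methyl group each stand on the same atom on both sides.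

How high is the barrier to this step?

Energies are electronic, at B3LYP-D3(BJ)/def2-SVP; the barrier is counted from the complex of the two partners; each number in a solvent rests on single points at the gas-phase geometries and is set against the gas phase; 0.5 kcal/mol or less counts as about the same.

For this saddle point the calculation finds a barrier of 15.8 kcal/mol in the gas phase.

The conductor-like model raises the barrier by 1.9 kcal/mol in acetonitrile and raises it by 1.0 kcal/mol in toluene.

SMD raises the barrier by 1.4 kcal/mol in acetonitrile and raises it by 0.6 kcal/mol in toluene.

The conductor-like model and SMD lie within 0.5 kcal/mol of each other in the barrier, for each solvent.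

By charge is meant the IAO charge.

The labelled atoms are the carbons C1, C3 and C5, the nitrogen N4 and the oxygen O6, and at them C5-C3 and O6-C1 form, C5-N4 drops to a single bond and C3-C1 drops to a double bond.

At the transition state the labelled atoms bear 0.19 e less charge, signs aside, than at the reactant end of the path.

In every 100 steps computed alike whose labelled atoms bear over 0.10 e less charge, signs aside, at the transition state, acetonitrile in the conductor-like model lowers the barrier in 31, raises it in 33 and leaves it about the same in 36: this step belongs to the 33 with the higher barrier; in SMD acetonitrile raises this step's barrier.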